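Step to keep straight: `C/[CH:3]=[CH:7]/[CH:2]=[CH:8]/Cl.c1coc(C[CH:1]=[O:5])c1>>C[C@@H:3]1[CH:7]=[CH:2][C@H:8](Cl)[C@H:1](Cc2ccco2)[O:5]1`.

C3 carries a methyl group and C8 carries a chlorine; these two carbons are the ends of the diene, with C7 and C2 between them, one hydrogen on each. C1 is the aldehyde carbon, double-bonded to O5, and it carries one hydrogen and a methylene group that leads to the furan ring. The furan ring is drawn alike on both sides. C8-C1 and C3-O5 are the two new bonds, so a six-membered ring closes through C3, C7, C2, C8, C1 and O5. C7-C3 and C8-C2 drop to single bonds, C1-O5 drops to a single bond, and C2-C7 rises to a double bond.

The step drawn here, read from left to right, is a hetero-Diels-Alder reaction of a diene with a heterodienophile.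

How high is the barrier at this saddle point? What number does each kind of energy give, and from where does the count start?

The level is ωB97M-V/def2-TZVP//B3LYP-D3(BJ)/def2-SVP in the gas phase, the energies are given in electronic energy and a barrier is counted from the separated molecules, unless something else is named. The calculation gives a 19.6 kcal/mol barrier at ωB97M-V/def2-TZVP//B3LYP-D3(BJ)/def2-SVP in the gas phase, in electronic energy, above the separated molecules.

Now go through the kinds of energy, one at a time. Zero-point energy comes next, with a 21.8 kcal/mol barrier at ωB97M-V/def2-TZVP//B3LYP-D3(BJ)/def2-SVP in the gas phase, in electronic energy with zero-point energy, above the separated molecules. Enthalpy comes in with a 20.8 kcal/mol barrier at ωB97M-V/def2-TZVP//B3LYP-D3(BJ)/def2-SVP in the gas phase, in enthalpy, above the separated molecules.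

The free energy of activation is the Gibbs energy of the transition state minus that of the starting state, at a stated temperature and standard state.

For the saddle point, this count brings a 36.2 kcal/mol barrier at ωB97M-V/def2-TZVP//B3LYP-D3(BJ)/def2-SVP in the gas phase, in free energy (harmonic, 1 atm), above the separated molecules. The treatment of the low modes is the next change, and it brings a 36.6 kcal/mol barrier at ωB97M-V/def2-TZVP//B3LYP-D3(BJ)/def2-SVP in the gas phase, in free energy (low modes after Grimme, 1 atm), above the separated molecules. The standard state is the last change, and here the calculation has a 34.3 kcal/mol barrier at ωB97M-V/def2-TZVP//B3LYP-D3(BJ)/def2-SVP in the gas phase, in free energy (harmonic, 1 M), above the separated molecules. With the low modes treated as well, the figure is a 34.7 kcal/mol barrier at ωB97M-V/def2-TZVP//B3LYP-D3(BJ)/def2-SVP in the gas phase, in free energy (low modes after Grimme, 1 M), above the separated molecules.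

Every count so far starts from the separated molecules. The two partners also form a complex at the reactant end of the path, and that minimum is a second zero. From it the saddle point stands at a 24.8 kcal/mol barrier at ωB97M-V/def2-TZVP//B3LYP-D3(BJ)/def2-SVP in the gas phase, in electronic energy, above the complex of the two partners. In free energy the same saddle point has a 29.2 kcal/mol barrier at ωB97M-V/def2-TZVP//B3LYP-D3(BJ)/def2-SVP in the gas phase, in free energy (harmonic, 1 M), above the complex of the two partners.

How far apart do the two zeros lie? Counted from the complex of the two partners the barrier in electronic energy at B3LYP-D3(BJ)/def2-SVP in the gas phase is 7.0 kcal/mol higher than counted from the separated molecules. The depth of the complex is no sharp number here: in a double-zeta basis close partners borrow each other's basis functions, and that lowers both the complex and the transition state by a few kcal/mol against the separated molecules.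

Now to where the step leads.

The step has a -18.0 kcal/mol reaction energy at ωB97M-V/def2-TZVP//B3LYP-D3(BJ)/def2-SVP in the gas phase, in electronic energy, between the minima at the two ends of the path.

It has a -15.7 kcal/mol reaction energy at B3LYP-D3(BJ)/def2-SVP in the gas phase, in electronic energy, between the minima at the two ends of the path.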